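`c1([c:2]c(c([C@@H](C)CC/C=C(\C(O)=O)C)cc1O[C@@H]1O[C@H](CO)[C@H]([C@@H]([C@H]1O)O)O)C)OC[CH:6]=[CH2:5]`

A: The bonds to account for are C5-C2 and C5-C6, in this step: `c1([c:2]c(c([C@@H](C)CC/C=C(\C(O)=O)C)cc1O[C@@H]1O[C@H](CO)[C@H]([C@@H]([C@H]1O)O)O)C)OC[CH:6]=[CH2:5]>>Cc1c([C@@H](C)CC/C=C(/C)C(O)=O)cc(O[C@@H]2O[C@@H]([C@@H](O)[C@@H]([C@H]2O)O)CO)c2OC[CH:6][CH2:5][c:2]12`. C5-C2 forms, and the drawn structures show nothing breaking. C5-C6 becomes single.

B: What sits on and next to the reacting atoms?

A: C2 is the ring carbon bearing the radical, flanked by the ring carbon with the methyl group and the ring carbon with the allyloxy group. C5 is the terminal methylene of the allyl group. C6 is its inner carbon, joined to the oxygen through a methylene, and in the product C6 carries the unpaired electron.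

A: In kind, the step is a closure of a six-membered ring by an aryl radical at an allyl group.

B: How long are the two bonds at the transition state?

A: The computed structure shows C5-C2 at 2.31 Å in the transition structure, alongside C5-C6 measuring 1.35 Å at the saddle.

B: And on either side of that picture?

A: The calculation places C5-C6 measuring 1.32 Å at the path's start. The other side has C5-C6 of length 1.49 Å at the end of the path, and C5-C2 measuring 1.52 Å in the path's last minimum.

B: How large is the barrier, then?

A: Barriers count from the minimum at the start of the path, as gas-phase electronic energy. OrbMol v2 (a neural network potential) gave structures and energies. This step has a barrier that comes to 4.6 kcal/mol. The path was followed from a single starting conformer.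

B: And where does the step finish in energy?

A: The calculation arrives at a -38.0 kcal/mol reaction energy from start to end of the path. The potential was trained to match ωB97M-V/def2-TZVPD.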